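Look at what sits on the reacting atoms in this reaction: `O=[C:9]=[CH:5]Br.C[C:4]1=[CH:3]C1>>C[C@:4]12C[C@H:3]1[C@@H:5](Br)[C:9]2=O`. As drawn, from left to right, this step is a [2+2] cycloaddition of a ketene with an alkene to a cyclobutanone. Start with the ketene, `O=[C:9]=[CH:5]Br`. What does C9 carry? It has a doubly bonded oxygen on one side, a double bond to C5 on the other, and nothing else. C5 bears one bromine and one hydrogen. Now take the alkene, `C[C:4]1=[CH:3]C1`. This is a cyclopropene with a methyl group: its three-membered ring holds C4, C3 and one methylene carbon, and the double bond of the ring runs between C4 and C3. C4 bears the methyl group and C3 bears one hydrogen. The methylene carbon is bonded to both of them, and none of its bonds changes in the drawing. The two ends of the ketene's carbon-carbon double bond carry different groups, and so do the two ends of the alkene's double bond.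

Which atom meets which? The labels tell you. Two bonds form, and each joins the two molecules. C5-C3 forms between the bromine-bearing carbon of the ketene and the hydrogen-bearing carbon of the alkene. C9-C4 forms between the oxygen-bearing carbon of the ketene and the methyl-bearing carbon of the alkene. C5-C9 drops to a single bond. C4-C3 drops to a single bond. The carbon-oxygen double bond at C9 stays as drawn.

What is new in the product, `C[C@:4]12C[C@H:3]1[C@@H:5](Br)[C:9]2=O`? It has a four-membered ring of C9, C5, C3 and C4, with the ketone at C9, and this ring shares one edge with the three-membered ring of the alkene. C5 now bears C3 beside its bromine and hydrogen, and C4 now bears C9 beside its methyl group.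

Counted from the separated molecules; in this class two molecules meet at the saddle point; all at B3LYP-D3(BJ)/def2-SVP, geometries and harmonic frequencies too, as ideal gases at 298.15 K and 1 atm each. The Gibbs free energy of activation is the electronic barrier plus the changes in zero-point energy and thermal enthalpy, plus the entropy term, which is minus the temperature times the change in entropy. In electronic energy 8.5 kcal/mol, in free energy 22.7 kcal/mol: this reaction's correction comes to +14.2 kcal/mol. By itself the entropy term is +13.7 kcal/mol: two molecules that moved freely are one unit at the saddle point, and that motion is now vibration. 86 reactions counted for the class: a median correction of +14.1 kcal/mol, four in five between +12.9 kcal/mol and +14.9 kcal/mol; here it lies inside that range. For a further reaction of the class: its electronic barrier plus 14.1 kcal/mol, margin 1.2 kcal/mol: enough in at least four of five counted reactions. For this reaction the sum is 22.6 kcal/mol, the computed barrier 22.7 kcal/mol: a gap of 0.1 kcal/mol, inside the margin.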